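Groups first, reading `C/[C:1](=[N:8]\c1cc(F)cc(F)c1)[O:6][c:2]1ccccc1>>C[C:1]([N:8](c1cc(F)cc(F)c1)[c:2]1ccccc1)=[O:6]` from left to right. C1 carries a methyl group, a double bond to N8 and a single bond to O6. O6 links C1 to C2, and C2 is the attachment carbon of an unsubstituted phenyl group. N8 carries one substituent beyond C1: a phenyl ring with a fluorine atom at each of its two meta positions, while both ortho positions and the para position hold hydrogen. So each of the two attachment carbons, C2 and the one that stays on N8, has hydrogen on both neighbouring ring positions. As drawn, from left to right, this step is a Chapman rearrangement.

One molecule goes in and one comes out, with no formal charge on either side. The two are isomers: same atoms, different connections. All four bond changes lie among C1, O6, C2 and N8. C2-O6 breaks and C2-N8 forms, so the unsubstituted phenyl group ends up on nitrogen, attached through the same carbon. O6-C1 rises to a double bond, and C1-N8 drops to a single bond. The methyl group stays on C1, and the fluorinated ring stays on N8 with both its fluorines in place. Each six-membered ring stays intact, and no hydrogen changes its position. The product is a tertiary amide: C1 now bears the methyl group, N8 and a carbonyl oxygen, N8 now bears three carbons, C1, C2 and the fluorinated ring's attachment carbon, and O6 is bonded to C1 alone.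

Barriers from the reactant at its lowest located minimum, in electronic energy, in the gas phase, on geometries optimised at B3LYP-D3(BJ)/def2-SVP. This step's barrier reads 42.5 kcal/mol at B3LYP-D3(BJ)/def2-SVP and 42.2 kcal/mol at B3LYP-D3(BJ)/def2-TZVP, a move by -0.3 kcal/mol. Over 117 steps of the class, computed alike, that change has a median of -0.5 kcal/mol; its middle eight tenths run from -1.8 kcal/mol to +0.1 kcal/mol: this step lies inside that span. The class's median move, -0.5 kcal/mol, is small: what counts on a next step of this class computed alike is the allowance: the barrier at B3LYP-D3(BJ)/def2-SVP with the median added came within 1.3 kcal/mol of the barrier at B3LYP-D3(BJ)/def2-TZVP in eight of ten or more of these steps. For this step the sum is 42.0 kcal/mol and the barrier at B3LYP-D3(BJ)/def2-TZVP 42.2 kcal/mol: 0.2 kcal/mol apart, within the allowance; with nothing added the two barriers lie 0.3 kcal/mol apart; this step is itself among the 117 steps counted.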